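At the reactant end of the path every bond stands as drawn, and the drawing is the one thing taken on trust here. The reaction as drawn is `Fc1ccc([C:9]#[N+:1][O-:6])cc1.OC[C:8]#[CH:3]>>OC[c:8]1[o:6][n:1][c:9](-c2ccc(F)cc2)[cH:3]1`.

Read the left side atom by atom. In `Fc1ccc([C:9]#[N+:1][O-:6])cc1`, C9 carries the fluorinated benzene ring and is joined by a triple bond to N1, which has a formal positive charge. N1 is joined in turn to O6, which has a formal negative charge. In `OC[C:8]#[CH:3]`, a triple bond joins C8 and C3. C8 carries the hydroxymethyl group, and C3 is the terminal carbon with its hydrogen. Now check the right side. In `OC[c:8]1[o:6][n:1][c:9](-c2ccc(F)cc2)[cH:3]1`, O6 is bonded to C8 and to N1, N1 to C9, C9 to C3, and C3 to C8, so these five atoms close a ring. The fluorinated benzene ring stays on C9, and the hydroxymethyl group stays on C8. Two bonds form that the left side lacks: C9-C3 and O6-C8.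

The step drawn here, read from left to right, is a 1,3-dipolar cycloaddition of a nitrile oxide to an alkyne.

Two conventions come next. What follows is electronic energy at B3LYP-D3(BJ)/def2-SVP in the gas phase, with each barrier counted from the complex of the two partners, wherever nothing else is named. By bond order is meant the Wiberg bond order in the IAO basis.

Look at the pairs C9 with C3 and O6 with C8: how far apart do they stand? Once 3% of the stretch of the path in which the bonds change lies behind, the electronic energy at B3LYP-D3(BJ)/def2-SVP in the gas phase has come to 12.0 kcal/mol above the complex of the two partners; C9-C3 measures 2.44 Å (bond order 0.09), O6-C8 measures 2.65 Å (0.05).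

Where on the path does the transition state lie? The transition state is reached at 22% of the stretch of the path in which the bonds change.

And how high does it stand? The calculation gives a 16.2 kcal/mol barrier at B3LYP-D3(BJ)/def2-SVP in the gas phase, in electronic energy, above the complex of the two partners. Beside that number stands a 19.1 kcal/mol barrier at ωB97M-V/def2-TZVP//B3LYP-D3(BJ)/def2-SVP in the gas phase, in electronic energy, above the complex of the two partners.

How far have the two forming bonds changed at that saddle point? The two forming bonds have made 19% of their change in bond order at the transition state, on average: by that measure (under 40% early, over 60% late) it is early; where it lies on the way, in per cent of the stretch, is another measure.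

Now test the two new bonds against each other, C9-C3 and O6-C8. Do they change at the same time, or one after the other? Along the path C9-C3 changes before O6-C8.

At what point of the stretch does each reach the middle of its change? C9-C3 is half changed at 39% of the stretch of the path in which the bonds change. O6-C8 is half changed at 59% of that stretch.

The path runs in one stage.

What do C9-C3 and O6-C8 measure at the close of the stretch? Once 100% of the stretch of the path in which the bonds change lies behind, the electronic energy at B3LYP-D3(BJ)/def2-SVP in the gas phase has come to 64.6 kcal/mol below the complex of the two partners; C9-C3 measures 1.46 Å (bond order 1.18), O6-C8 measures 1.44 Å (1.05).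

From the point at 100% of that stretch the energy has 8.3 kcal/mol yet to fall to the minimum at the product end of the path. The step as a whole comes to a -72.9 kcal/mol reaction energy at B3LYP-D3(BJ)/def2-SVP in the gas phase, in electronic energy, between the minima at the two ends of the path.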